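Bonds to account for in `C[N+:2](C)([CH2:7][CH3:4])[CH-:5]CC#N>>[CH2:4]=[CH2:7].C[N:2](C)[CH2:5]CC#N`: H4-C5, H4-C4 and C7-N2.

As drawn, from left to right, this step is an alpha',beta elimination of a free ammonium ylide over five centres, the ylide carbon taking the beta hydrogen, giving an alkene and a tertiary amine.

Left side, one molecule: `[CH3:4][CH2:7][N+:2](C)(C)[CH-:5]CC#N`. It carries two formal charges on neighbouring atoms, plus on N2 and minus on C5. Besides N2, C5 bears one hydrogen and a cyanomethyl group, with the cyano group at the end of that chain. N2 also bears two methyl groups and the ethyl group, which runs from C7 out to C4. C4 is the methyl end of that ethyl group, and H4 is one of its three hydrogens.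

Right side, two neutral molecules. One is ethene, `[CH2:4]=[CH2:7]`, built from C4 and C7. The other is the tertiary amine `C[N:2](C)[CH2:5]CC#N`, where N2 and C5 have lost their formal charges and C5 is now a methylene carbon.

H4-C5 is the new bond to hydrogen. H4-C4 breaks, which takes H4 off the ethyl group. C7-N2 breaks as well, which cuts the two carbons of that group away from nitrogen. C4-C7 rises to a double bond.

Geometries, harmonic frequencies and energies are all computed at B3LYP-D3(BJ)/def2-SVP in the gas phase; for both reaction energies the reactant side's energy is taken off the product side's: a difference between the separate, relaxed molecules of the two sides; throughout this class one molecule becomes two. This step has an electronic reaction energy of -31.7 kcal/mol; with zero-point energy it stands at -35.3 kcal/mol: a correction of -3.6 kcal/mol. Zero-point energy is what vibrations hold even at absolute zero; where one molecule splits, some of its vibrations turn into translation and rotation of the two parts, which takes from the product side's zero-point energy. Class aside, over 8,144 computed steps in which one molecule becomes two, none larger than 24 non-hydrogen atoms, the corrections centre on a median of -3.8 kcal/mol, with four in five between -5.0 kcal/mol and -2.4 kcal/mol; a step of an unknown class can go by this: take 3.8 kcal/mol off its electronic reaction energy, give or take 1.4 kcal/mol. The 34 steps counted for this class have their median correction at -3.4 kcal/mol, and four in five of the corrections lie between -3.7 kcal/mol and -3.0 kcal/mol; the step told here stands inside that range. On a further step of the class the estimate of the reaction energy with zero-point energy is its electronic reaction energy less 3.4 kcal/mol, give or take 0.4 kcal/mol, that range's farthest reach from its median; such a margin covers the correction alone and says nothing of how accurate either reaction energy is. On this step the coarser rule gives -35.5 kcal/mol against -35.3 kcal/mol computed: 0.2 kcal/mol apart, inside the coarser rule's margin of 1.4 kcal/mol. The class's rule yields -31.7 kcal/mol less 3.4 kcal/mol, that is -35.1 kcal/mol, and leaves 0.2 kcal/mol to the computed -35.3 kcal/mol: inside the class's margin of 0.4 kcal/mol; the two estimates are equally close.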